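`C[SiH:5](C)[O:1]/[CH:7]=[CH:9]\[CH:4]=[N:6]\C1OCCO1`

Making N6-Si5 and breaking O1-Si5 is the work of the step `C[SiH:5](C)[O:1]/[CH:7]=[CH:9]\[CH:4]=[N:6]\C1OCCO1>>C[SiH:5](C)[N:6](C1OCCO1)/[CH:4]=[CH:9]\[CH:7]=[O:1]`. The step drawn here, read from left to right, is a 1,5-shift of a silyl group from oxygen to nitrogen. The reactant `C[SiH:5](C)[O:1]/[CH:7]=[CH:9]\[CH:4]=[N:6]\C1OCCO1` is one open chain with silicon on its oxygen end and an imine at its nitrogen end. O1 is joined to C7, C7 is double-bonded to C9, C9 is singly bonded to C4, and C4 is double-bonded to N6. O1 and C4 are drawn cis across the C7-C9 double bond, and C7, C9 and C4 each carry one hydrogen. Beside its bond to O1, Si5 carries two methyl groups and one hydrogen. N6 bears a five-membered dioxolane ring through the ring carbon that stands between the two ring oxygens. In the product `C[SiH:5](C)[N:6](/[CH:4]=[CH:9]\[CH:7]=[O:1])C1OCCO1`, C7-O1 rises to a double bond and C4-C9 rises to a double bond, while C9-C7 drops to a single bond and N6-C4 drops to a single bond. N6 now bears Si5, C4 and the ring carbon through three single bonds, and O1 is the oxygen of an aldehyde end. Geometries from B3LYP-D3(BJ)/def2-SVP; on them electronic energies in the gas phase, barriers from the reactant at its lowest located minimum. This step's barrier is 6.9 kcal/mol at B3LYP/def2-SVP and 5.1 kcal/mol at B3LYP-D3(BJ)/def2-SVP: it moves by -1.8 kcal/mol. In its class, 64 steps computed alike, the same change comes to -1.5 kcal/mol in the median and to between -4.2 kcal/mol and -0.7 kcal/mol in eight of ten: this step lies inside that span. The class's median move, -1.5 kcal/mol, is smaller than the allowance, so it is the allowance that counts; what carries over to a next step computed alike is the barrier at B3LYP/def2-SVP plus the class's median, with an allowance of 2.7 kcal/mol, as an estimate of the barrier at B3LYP-D3(BJ)/def2-SVP: the sum lay that near in eight of ten or more of the steps counted. On this step itself the barrier at B3LYP/def2-SVP lies 1.8 kcal/mol from the one at B3LYP-D3(BJ)/def2-SVP; the median added brings it to 5.4 kcal/mol, 0.3 kcal/mol away: within the allowance. This step is one of the 64 steps counted.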